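In `c12c(cccc1scn2)OCc1ccccc1/[NH+:2]=[C:9](\c1ccc(cc1)F)C.c1[nH:6][c:3]([cH:4]c1)C.c1cc(OP([O-])(Oc2ccccc2)=O)ccc1>>c1(c(cccc1)COc1cccc2c1ncs2)[NH:2][C@:9]([C@H:4]1C=C[NH+:6]=[C:3]1C)(C)c1ccc(cc1)F.c1ccccc1OP(=O)(Oc1ccccc1)[O-]`, one bond has to be made, C9-C4, and none is drawn as broken. As drawn, the step is an addition of an indole or pyrrole to an iminium ion, with a phosphate beside both. The drawn structures ask for changes beside the new bond: C9-N2 drops to a single bond, C4-C3 turns into a single bond, and C3-N6 turns into a double bond.

What sits on the reacting atoms? C9 carries a methyl group and a phenyl ring bearing fluorine. N2 carries one hydrogen and a second aromatic ring, whose side chain runs through oxygen to a fused ring system. The positive charge stands on N2 in the reactant and on N6 in the product. In the pyrrole ring, C4 bears one hydrogen and sits next to C3, while C3 carries the methyl group and is bonded to N6. In the product, C4 is a saturated ring carbon joined to C9. The diphenyl phosphate stands on both sides as drawn, and none of its bonds changes.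

What has to be known next is a distance: how close are C9 and C4 in the transition structure? The computed structure has C9-C4 at 2.11 Å at the transition state, beside C9-C4 of length 1.60 Å in the path's last minimum. A distance is one measure and a bond order is another. Throughout, the Wiberg bond orders were computed with GFN2-xTB. How much of the new bond is present at the saddle point? The calculation finds C9-C4 with a bond order of 0.37 at the saddle. And how do the neighbouring bonds stand in that structure? It has C9-N2 with a bond order of 1.32, C4-C3 with a bond order of 1.24 and C3-N6 with a bond order of 1.41.

How high does this saddle point stand? Energies come next: gas-phase free energy (low modes after Grimme, 1 atm and 298 K) is meant, measured from the starting minimum, where nothing else is named; at the start of the path the molecules lie together as one complex. Coordinates and energies were computed with a neural network potential named OrbMol v2. This step has a 20.7 kcal/mol barrier. And where does the step end? The calculation returns a reaction energy that comes to 12.0 kcal/mol between the two end minima, where the products lie together as an ion pair. One starting conformer underlies the barrier. The potential was built to copy ωB97M-V with def2-TZVPD. To agree with DFT on similar steps, the energy of the saddle point was raised by four tenths of a kcal/mol.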